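What bonds change in the step `COC(OC)[C:7]1=[CH:5][CH:8]=[CH:4][C@@H:3]1[B:9](C)C>>COC(OC)[C@@:7]1([B:9](C)C)[CH:5]=[CH:8][CH:4]=[CH:3]1`, and how high is its barrier? The bond B9-C3 must break and the bond B9-C7 must form. The step drawn here, read from left to right, is a [1,5]-sigmatropic shift of a boryl group around a cyclopentadiene ring. The reactant is a cyclopentadiene, a five-membered carbon ring with two double bonds and one saturated ring carbon. That saturated carbon is C3. It bears one hydrogen and the boryl group, whose boron B9 carries two methyl groups and has three bonds. C3 is a stereocentre as drawn, and its ring neighbours are C4 and C7. C7 is an alkene carbon that bears no hydrogen; it carries the dimethoxymethyl group, a carbon with one hydrogen and two methoxy groups. Going round the ring from C7, the atoms are C5, C8, C4 and C3, and C5, C8 and C4 each bear one hydrogen. In the reactant, C7-C5 and C8-C4 are the double bonds, while C5-C8 and C3-C4 are single bonds. The boron passes between two directly joined ring atoms. In the same step, four ring bonds change order: C7-C5 drops to a single bond, C8-C4 drops to a single bond, C3-C4 rises to a double bond and C5-C8 rises to a double bond. The product is again a cyclopentadiene, now with C7 as its saturated ring carbon, which bears the dimethoxymethyl group and the boryl group; C3 is an alkene carbon that keeps its hydrogen. The geometries come from B3LYP-D3(BJ)/def2-SVP; the barriers, electronic energies in the gas phase, count from the reactant at its lowest located minimum. The barrier of this step: 8.0 kcal/mol at B3LYP/def2-SVP; 8.1 kcal/mol at B3LYP-D3(BJ)/def2-SVP; the move, +0.1 kcal/mol. Eight of ten of the 44 steps of its class computed alike show a move between -0.9 kcal/mol and +0.8 kcal/mol, with a median of +0.1 kcal/mol: this step lies inside that span. The class's median move, +0.1 kcal/mol, is small: what counts on a next step of this class computed alike is the allowance: the barrier at B3LYP/def2-SVP with the median added came within 1.0 kcal/mol of the barrier at B3LYP-D3(BJ)/def2-SVP in eight of ten or more of these steps. On this step itself 8.0 kcal/mol with the median added gives 8.1 kcal/mol, 0.0 kcal/mol from the 8.1 kcal/mol at B3LYP-D3(BJ)/def2-SVP: within that allowance; without the median added the miss is 0.1 kcal/mol; this step is itself among the 44 steps counted.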